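`CC(C)CC(C)(C)[S@H+:2][SiH2-:7]>>CC(C)CC(C)(C)[S:2][SiH3:7]`

`CC(C)(c1ccc(Cl)cc1)[S@H+:2][SiH2-:7]>>CC(C)(c1ccc(Cl)cc1)[S:2][SiH3:7]`

Taken from left to right as drawn, each of the two reactions is a shift of a hydrogen from sulfur to silicon in the Lewis adduct of a silylene with a single thiol molecule, the second half of the insertion into the S-H bond, computed in the gas phase.

One group is all that separates the two structures: the isobutyl member carries an isobutyl group at the place where the 4-chlorophenyl member carries a 4-chlorophenyl group. The isobutyl group is attached through its methylene end. The 4-chlorophenyl group is attached through a ring carbon, with the chlorine at the opposite end of the ring. On the left-hand side of each reaction stands the adduct. There S2 bears H2 and a formal positive charge, and its neighbour Si7 bears two hydrogens and a formal negative charge. On the right-hand side stands a neutral molecule: S2 has no hydrogen, and Si7 has three, the former H2 among them. The right-hand side has one bond that the left-hand side lacks, Si7-H2, and S2-H2 is gone; this change is the same in both members. The changed group stands in one place on both sides of each reaction. It sits on neither S2 nor Si7: it is bonded to the carbon that bears S2, which puts it next to S2 and one bond further from Si7.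

Lower means more negative or less positive, and a lower member is named only where the two differ by more than 1.0 kcal/mol; for both members the reaction energy is taken between the reactant and the product, each at its lowest located minimum, right-hand side less left-hand side; structures are not part of the comparison: reactants and products are the gas-phase ones in both media; the level B3LYP-D3(BJ)/def2-SVP and electronic energy are common to the four reaction energies.

Taken in the gas phase, the reaction energy is -40.9 kcal/mol in the isobutyl member's case and -42.7 kcal/mol in the 4-chlorophenyl member's; the 4-chlorophenyl member's reaction energy is the lower of the two, by 1.8 kcal/mol.

In a conductor-like polarizable continuum model of acetonitrile the reaction energy of the isobutyl member is -36.6 kcal/mol and that of the 4-chlorophenyl member -38.6 kcal/mol: the 4-chlorophenyl member is lower in reaction energy by 2.0 kcal/mol.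

The difference, the 4-chlorophenyl member's reaction energy less the isobutyl member's, is itself a reaction energy: that of a formal exchange, the 4-chlorophenyl member's reaction run forwards and the isobutyl member's run backwards.

The step from the gas phase to the conductor-like model of acetonitrile changes the reaction energy of the isobutyl member by +4.3 kcal/mol and that of the 4-chlorophenyl member by +4.1 kcal/mol; the difference reads -1.8 kcal/mol in the gas phase and -2.0 kcal/mol in the conductor-like model of acetonitrile and so changes by 0.2 kcal/mol.

In this class, where 123 pairs of 117 reactions are counted, a pair's difference changes by a median of 0.5 kcal/mol, against 4.3 kcal/mol for a reaction energy alone, both as sizes; in eight pairs out of ten the change is 0.9 kcal/mol or less; 60 pairs can be ranked in the gas phase, and in the conductor-like model of acetonitrile the ranking is unchanged in 38, reversed in none and lost, as too close, in 22; this pair was itself counted for the class.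

On a further pair from this class, the difference in the conductor-like model of acetonitrile can be put equal to the one in the gas phase, a rule that is off by 0.9 kcal/mol or less eight times out of ten; the lower member stays the lower in 38 of 60 pairs that can be ranked; a difference changes by 0.5 kcal/mol in the median, a reaction energy on its own shifts by 4.3 kcal/mol: at least twice as much; agreement between the two settings is counted; the accuracy of the continuum model is a separate matter.

In this pair the difference changes by 0.2 kcal/mol, within the rule's 0.9 kcal/mol; in the gas phase as in the conductor-like model of acetonitrile, the lower reaction energy belongs to the 4-chlorophenyl member.

How often such an estimate holds was counted on some computed cases of the class; for further cases it may hold less often.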